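Look at the two molecules before anything else. The diene `C[C:5]1=[CH:7][CH:8]=[CH:1]C1` is a five-membered carbon ring, and its two ends are not alike. C5 bears a methyl group, while C1 bears a hydrogen. Both ends are joined to the ring's one methylene group. The partner `C[N:4]=[O:3]` is small: a nitrogen-oxygen double bond with a methyl group on N4 and nothing on O3.

What has to happen to reach `C[C@:5]12C[C@H:1]([CH:8]=[CH:7]1)[O:3][N:4]2C`? Two bonds form. C5-N4 is a new bond, and it joins the two atoms that each carry a methyl group. C1-O3 is a new bond as well, at the hydrogen-bearing end. Inside the diene, C5-C7 drops to a single bond and C8-C1 drops to a single bond, while C7-C8 rises to a double bond. N4-O3 drops to a single bond. At the saddle point the reacting atoms form a ring of six atoms, and the approach is exo.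

Where do the structures come from? The saddle point and the minima on both sides were optimised at B3LYP-D3(BJ)/def2-SVP in the gas phase. Each other level named below is a single point on those structures.

Now you can put the questions. How high is the barrier at the level that gave the structures? What do the other levels say of that same saddle point? By how much does each of them stand apart from the first?

You need a convention before any energy: unless something else is named, an energy here is an electronic energy at B3LYP-D3(BJ)/def2-SVP in the gas phase, and a barrier is counted from the separated molecules.

Start with the barriers themselves, one level after another: keeping the structures of the saddle point and of the minima on both sides as B3LYP-D3(BJ)/def2-SVP gave them, the barrier in electronic energy above the separated molecules in the gas phase is 13.1 kcal/mol at B3LYP-D3(BJ)/def2-SVP, 13.3 kcal/mol at B3LYP-D3(BJ)/6-31G(d), 22.0 kcal/mol at M06-2X/def2-TZVP and 15.0 kcal/mol at PBE0-D3(BJ)/def2-TZVP.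

And the reaction energy? At the level of the structures, the calculation finds a -18.8 kcal/mol reaction energy in electronic energy between the separate, relaxed molecules of the two sides at B3LYP-D3(BJ)/def2-SVP in the gas phase. With the other basis set under the same functional you get a -19.2 kcal/mol reaction energy in electronic energy between the separate, relaxed molecules of the two sides at B3LYP-D3(BJ)/6-31G(d)//B3LYP-D3(BJ)/def2-SVP in the gas phase. Next in the order of levels stands a -19.7 kcal/mol reaction energy in electronic energy between the separate, relaxed molecules of the two sides at M06-2X/def2-TZVP//B3LYP-D3(BJ)/def2-SVP in the gas phase. The fourth value is a -21.0 kcal/mol reaction energy in electronic energy between the separate, relaxed molecules of the two sides at PBE0-D3(BJ)/def2-TZVP//B3LYP-D3(BJ)/def2-SVP in the gas phase.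

Only now turn to the shifts of the barrier, in the same order of levels. For the change of basis set alone, set against B3LYP-D3(BJ)/def2-SVP, B3LYP-D3(BJ)/6-31G(d)//B3LYP-D3(BJ)/def2-SVP moves the barrier, counted from the separated molecules, by 0.1 kcal/mol, which counts as about the same, both in electronic energy in the gas phase. What about the next level? Set against B3LYP-D3(BJ)/def2-SVP, M06-2X/def2-TZVP//B3LYP-D3(BJ)/def2-SVP raises the barrier, counted from the separated molecules, by 8.8 kcal/mol, both in electronic energy in the gas phase. And for the remaining one, set against B3LYP-D3(BJ)/def2-SVP, PBE0-D3(BJ)/def2-TZVP//B3LYP-D3(BJ)/def2-SVP raises the barrier, counted from the separated molecules, by 1.9 kcal/mol, both in electronic energy in the gas phase.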